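The forecaster reasoned from one feature of the two structures above all: the place of the silyl group. As drawn, the reaction is `C[N:2]([C:6](c1ccco1)=[O:8])[Si:9](C)(C)C>>C/[N:2]=[C:6](\c1ccco1)[O:8][Si:9](C)(C)C`. On the left the trimethylsilyl group stands on N2, and on the right it stands on O8. The methyl group stays on N2 and the furan ring stays on C6 on both sides. As drawn, from left to right, this step is a 1,3-shift of a silyl group from nitrogen to oxygen. Si9-O8 forms and Si9-N2 breaks; in the drawing, N2-C6 rises to a double bond and C6-O8 drops to a single bond.

The forecaster pictured silicon passing through a cyclic arrangement with N2, C6 and O8. Silicon should there become roughly pentacoordinate, and it should keep its three methyl groups while partly bonded to both heteroatoms. The forecaster expected the shift to be comparatively easy because silicon readily expands its coordination. It reasoned that the nitrogen lone pair of the amide is already delocalized toward the carbonyl oxygen, and that this oxygen is therefore nucleophilic and close to the silicon in the reactant. The forecaster judged that the furan ring would stabilize both ends and the transition state in similar measure. It thought that the methyl group on N2 would slightly strengthen the nitrogen-silicon bond in the reactant and would help the developing carbon-nitrogen double bond in the product. The forecaster assumed that the three methyl groups on silicon would not block the shift. The forecaster argued that the two ends should lie close in energy, so the transition state should stand roughly midway between them. Silicon should then be about equidistant from N2 and O8, with both partial bonds stretched beyond their normal lengths. The forecaster concluded with a figure for the barrier, a single distance for both bonds at silicon and a central transition state.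

Where does the optimised path put silicon between its two partners? The calculation begins with Si9-N2 at 1.82 Å at the reactant end of the path. Next comes Si9-N2 at 2.05 Å at the transition state. The forecast of 2.05 Å for Si9-N2 is exactly the calculated value and counts as a hit. On the oxygen side the geometry shows Si9-O8 at 1.99 Å. The forecast of 2.05 Å for Si9-O8 is 0.06 Å longer than the calculated value and counts as a hit. The geometry closes with Si9-O8 at 1.72 Å at the product end of the path.

Distances alone leave open how the electrons are shared out among these atoms, and the next quantities speak to that. The charges are IAO charges and the bond orders are of Wiberg's kind, in the IAO basis, at B3LYP-D3(BJ)/def2-SVP. For the charges, the path opens with 1.20 e on Si9 at the reactant end of the path, -0.42 e on N2 and -0.52 e on O8. Their counterparts are 1.21 e on Si9 at the transition state, -0.35 e on N2 and -0.54 e on O8.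

What bonding remains at silicon at the saddle point? The calculation assigns Si9-O8 with a bond order of 0.41 and Si9-N2 with a bond order of 0.45. At C6 the structure has N2-C6 with a bond order of 1.49 and C6-O8 with a bond order of 1.28. How far have the two bonds at silicon come? Si9-O8 has made 56% of its change in bond order, and Si9-N2 has made 42% of its change in bond order. The two forming and breaking bonds have made 49% of their change in bond order on average, with a synchronicity of 0.86 at the transition state. The blind forecast that the transition state would be central holds: this is a central transition state. Along the path the bonds change in one stage.

Energies come in only now, once the structures have been followed along the path. Energies are given in electronic energy at ωB97M-V/def2-TZVP//B3LYP-D3(BJ)/def2-SVP in the gas phase, unless something else is named, and a barrier is counted from the minimum at the reactant end of the path. The balance of the step is a reaction energy of 1.2 kcal/mol in electronic energy between the minima at the two ends of the path at ωB97M-V/def2-TZVP//B3LYP-D3(BJ)/def2-SVP in the gas phase. How high is the climb between the two ends? The computed answer is a 14.3 kcal/mol barrier in electronic energy above the minimum at the reactant end of the path at ωB97M-V/def2-TZVP//B3LYP-D3(BJ)/def2-SVP in the gas phase. The blind forecast of 23.0 kcal/mol for the barrier in electronic energy above the minimum at the reactant end of the path at ωB97M-V/def2-TZVP//B3LYP-D3(BJ)/def2-SVP in the gas phase lies 8.7 kcal/mol over the calculated value.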